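Which groups sit on the reacting atoms, and which stand next to them? The step as drawn is `O=c1o[cH:5][cH:8][cH:9][c:1]1C(F)(F)F.CS[C:4]#[C:6]C>>CS[C:4]1=[C:6](C)[C@:1]2(C(F)(F)F)C(=O)O[C@H:5]1[CH:8]=[CH:9]2`. As drawn, from left to right, this step is a Diels-Alder reaction of a 2-pyrone with an alkyne.

What does the pyrone ring bring to the step? C1 carries the trifluoromethyl group and is bonded to the carbonyl carbon of the ring. C5 carries one hydrogen and is bonded to the ring oxygen. C8 and C9 stand between these two reacting atoms, each with one hydrogen of its own.

What does the alkyne bring? Its two reacting atoms are C4 and C6. C4 carries the methylthio group, bonded through sulfur, and C6 carries a methyl group.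

Which bonds join the two molecules? Two bonds form: C1-C6 and C5-C4.

What becomes of the bonds between the reacting atoms? C6-C4 is a triple bond in the alkyne and a double bond in the product. In the former pyrone ring, C1-C9 drops to a single bond and C8-C5 drops to a single bond, while C9-C8 rises to a double bond.

What is the shape of the product as drawn? C1 and C5 are bridgehead atoms linked by three bridges of two atoms each: C6 and C4; C9 and C8; the carbonyl carbon and the oxygen. C1 has four carbon neighbours, and C5 has hydrogen, oxygen and two carbons as neighbours.

Every barrier is taken from the separated molecules; no structure was relaxed in a solvent model: each such model acts on the gas-phase geometries as they are; one level serves throughout, B3LYP-D3(BJ)/def2-SVP, and the energies are electronic.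

For this step the calculation gives a barrier of 17.1 kcal/mol in the gas phase and of 18.1 kcal/mol in a conductor-like polarizable continuum model of toluene: the change of medium shifts the barrier by +1.0 kcal/mol.

Looking at all 389 counted steps of this class, the median of the shifts is +0.7 kcal/mol, and +0.3 kcal/mol to +1.2 kcal/mol is the span of eight in ten; this step is one of the counted; it lies within that span.

Where a further step of this class comes in, add 0.7 kcal/mol to its barrier in the gas phase to estimate the one in the conductor-like model of toluene; that estimate has a margin of 0.5 kcal/mol, the farthest that the span runs from its median; the margin is on the shift alone, not on how true the continuum model is; more than half of the median shift is margin here (0.5 kcal/mol of 0.7 kcal/mol): the direction carries to a further step, the size much less so.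

This step's barrier by the rule is 17.1 kcal/mol plus 0.7 kcal/mol, which is 17.8 kcal/mol; the barrier computed in the conductor-like model of toluene is 18.1 kcal/mol, so that 0.3 kcal/mol lies between the two, inside the margin; with nothing added the gap would be 1.0 kcal/mol.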